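`C[C:4]#[N+:7][S-:2].CO[C:1]1=[CH:6]CCCC1=O`

Read the two drawings side by side. One molecule is common to both reactions: the enone `CO[C:1]1=[CH:6]CCCC1=O`, a six-membered ring with a ketone and a methoxy group. C1 carries the methoxy group and is bonded to the ketone carbon. C6, the other end of the double bond, carries a hydrogen and is bonded to a ring methylene. The other molecule is a nitrile sulfide in both reactions, with C4 as its carbon end, N7 in the middle and S2 as its sulfur end. In `C[C:4]#[N+:7][S-:2]` a methyl group sits on C4, and in `[CH:4]#[N+:7][S-:2]` a hydrogen sits there. C4-C6 forms, S2-C1 forms, C6-C1 drops to a single bond, and a new ring closes through C4, N7, S2, C1 and C6. The varied group therefore stands directly on an atom that gains a bond.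

From the structures one would expect the methyl to do two things at once. The forecaster reasoned that it would be a weak donor on C4 and should make the dipole more reactive toward the enone. The forecaster argued that the same methyl would also get in the way of the forming C4-C6 contact and that more energy would be needed to bend the dipole. The forecaster judged that the second effect would outweigh the first. It expected the hydrogen member to have the lower barrier, and it put a figure on the gap.

Unless something else is named, an energy here is an electronic energy at ωB97M-V/def2-TZVP on geometries from B3LYP-D3(BJ)/def2-SVP in the gas phase, and a barrier is counted from the separated molecules. The blind forecast that the hydrogen member would have the lower barrier does not hold: the barrier in electronic energy above the separated molecules at ωB97M-V/def2-TZVP//B3LYP-D3(BJ)/def2-SVP in the gas phase for the hydrogen member, 7.9 kcal/mol, is higher than that for the methyl member, 6.6 kcal/mol. As for the margin, the blind forecast of 1.5 kcal/mol for the gap by which the hydrogen member would lie below the other, both barriers taken in electronic energy above the separated molecules at ωB97M-V/def2-TZVP//B3LYP-D3(BJ)/def2-SVP in the gas phase, came out 2.8 kcal/mol too large. For the swap at C4 itself, the barrier in electronic energy above the separated molecules at ωB97M-V/def2-TZVP//B3LYP-D3(BJ)/def2-SVP in the gas phase of the methyl member lies 1.3 kcal/mol below that of the hydrogen member. Beside that stands a second pair of numbers: the barrier in electronic energy above the separated molecules at B3LYP-D3(BJ)/def2-SVP in the gas phase for the methyl member, -1.1 kcal/mol, is lower than that for the hydrogen member, 0.4 kcal/mol.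

Now to the transition states themselves. The group stands on C4. The next bond to ask about is C4-C6. Then comes S2-C1, at the sulfur end of the dipole. The bond orders are of Wiberg's kind, in the IAO basis, at B3LYP-D3(BJ)/def2-SVP. The transition state is early in both members. The optimised structures have C4-C6 at 2.23 Å and S2-C1 at 3.04 Å at the transition state of the methyl member, against C4-C6 at 2.22 Å and S2-C1 at 3.13 Å at the transition state of the hydrogen member. The two members are about the same in the C4-C6 distance, the share of its change in bond order that C4-C6 has made and the share of its change in bond order that S2-C1 has made, all at the transition state. Turning to S2-C1, S2-C1 at the transition state of the hydrogen member, 3.13 Å, is longer than that bond at the transition state of the methyl member, 3.04 Å. At the transition state of the hydrogen member, S2-C1 is less advanced than C4-C6.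

That leaves the end of the step. The two products still differ by the group on C4, now a carbon double-bonded to N7. On the product side, the reaction energy in electronic energy between the separate, relaxed molecules of the two sides at ωB97M-V/def2-TZVP//B3LYP-D3(BJ)/def2-SVP in the gas phase for the hydrogen member, -48.2 kcal/mol, is lower than that for the methyl member, -45.9 kcal/mol.

Does the S2-C1 distance at the transition state go with the barrier in this pair?

In this pair the lower barrier in electronic energy above the separated molecules at ωB97M-V/def2-TZVP//B3LYP-D3(BJ)/def2-SVP in the gas phase goes with the shorter S2-C1 distance at the transition state.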